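The methoxycarbonyl member rearranges as `COC(=O)[C:3](=[CH2:8])[CH2:6][O:1][S@:4](=O)C(C)(C)C>>COC(=O)[C:3]([CH2:8][S:4](=O)(C(C)(C)C)=[O:1])=[CH2:6]`, and the ethyl member as `CC[C:3](=[CH2:8])[CH2:6][O:1][S@:4](=O)C(C)(C)C>>CC[C:3]([CH2:8][S:4](=O)(C(C)(C)C)=[O:1])=[CH2:6]`. In each reactant, S4 is bonded to O1 and carries a tert-butyl group and a doubly bonded oxygen. O1 is bonded to the methylene carbon C6, and C6 is joined to C3, the inner carbon of the alkene whose outer end is C8. As drawn, C8-S4 forms and C6-O1 breaks. C3-C6 rises to a double bond, C8-C3 drops to a single bond, and O1-S4 rises to a double bond. The reacting atoms S4, O1, C6, C3 and C8 form a ring of five atoms at the transition state.

The two reactions differ on C3 alone: the methoxycarbonyl group is attached there through its carbonyl carbon, the ethyl group through its methylene carbon. C3 makes no new bond and loses none, and it stands directly next to C8 and C6, the two carbons that do. What does the group on C3 do to the height of the barrier? Does it touch the bond at C8, the bond at C6, or both? Where does each reaction end in energy?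

Every energy below follows one convention: the level is ωB97M-V/def2-TZVP//B3LYP-D3(BJ)/def2-SVP in the gas phase, the energies are given in electronic energy and a barrier is counted from the reactant at its lowest located minimum, unless something else is named. In the calculation, going from the ethyl member to the methoxycarbonyl member lowers the barrier in electronic energy above the reactant at its lowest located minimum at ωB97M-V/def2-TZVP//B3LYP-D3(BJ)/def2-SVP in the gas phase by 3.9 kcal/mol, from 36.1 kcal/mol to 32.2 kcal/mol.

Each transition state can now be read bond by bond, in lengths and in bond orders, and the bond orders are of Wiberg's kind, in the IAO basis, at B3LYP-D3(BJ)/def2-SVP. The bond at the alkene end comes up next, the one between C8 and the sulfur. How long is C8-S4 at each transition state, and what share of its change in bond order has it made? In the optimised structures, C8-S4 at the transition state of the methoxycarbonyl member, 2.44 Å, is shorter than that bond at the transition state of the ethyl member, 2.59 Å. On the scale of bond order, the share of its change in bond order that C8-S4 has made at the transition state of the methoxycarbonyl member, 39%, is larger than that at the transition state of the ethyl member, 27%.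

Across the ring, at the other neighbour of C3, stands the breaking bond. What has the change on C3 done to C6-O1? For the distance, C6-O1 at the transition state of the methoxycarbonyl member, 1.99 Å, is shorter than that bond at the transition state of the ethyl member, 2.10 Å, and for the bond order, the share of its change in bond order that C6-O1 has made at the transition state of the methoxycarbonyl member, 57%, is smaller than that at the transition state of the ethyl member, 63%. Within the ethyl member, the two bonds can be compared directly: at the transition state of the ethyl member, C6-O1 is further along than C8-S4. For the place on the path, the transition state is central in both members.

Where the step ends is the next matter: S4 now holds C8 and two doubly bonded oxygens, and C6 is the methylene end of a new alkene. As computed, the reaction energy in electronic energy between the reactant and the product, each at its lowest located minimum at ωB97M-V/def2-TZVP//B3LYP-D3(BJ)/def2-SVP in the gas phase for the ethyl member, -11.1 kcal/mol, is higher than that for the methoxycarbonyl member, -12.8 kcal/mol.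

Which C8-S4 distance at the transition state goes with the lower barrier in this pair?

In this pair the lower barrier in electronic energy above the reactant at its lowest located minimum at ωB97M-V/def2-TZVP//B3LYP-D3(BJ)/def2-SVP in the gas phase goes with the shorter C8-S4 distance at the transition state.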